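Notes on this one: `c1c(cccc1S(=O)([NH:6][CH:5]1[CH2:1][CH2:7][O:4][CH2:2][CH2:3]1)=O)C(Nc1ccc(cc1)F)=O`. Start at the fluorine end: a fluorophenyl ring, then an amide linking it to a central benzene ring, and on that ring, meta to the amide carbonyl, a sulfonyl group. The sulfonyl sulfur holds N6, which carries a hydrogen and bonds to C5. A neural network potential named OrbMol v2 gave both geometries and energies. C5 belongs to the saturated ring at the end of the chain, and that ring is the moving part, running C5-C3-C2-O4-C7-C1 and back to C5. The step is a tetrahydropyran ring passing out of its chair. C2 and C7 flank O4, and the other ring carbons apart from C5 are bare methylene groups. Everything out to the fluorine rides along as the substituent on C5, with C1 and C3 beside it. The drawing leaves the rest open. Which chair does the path leave from, and where does N6 stand on it? The chair is the one in which N6 on C5 is axial. The path starts from this chair, which need not be the lower one. Where does the ring go from there? The two minima are a chair and a twist-boat. How puckered is it along the way? At the top the ring's puckering amplitude comes to 0.57 Å; it is 0.56 Å in the chair and 0.79 Å in the twist-boat. What does leaving the chair cost? Numbers mean gas-phase electronic energy, counted from the starting form, save where noted. The climb to the top takes a 9.2 kcal/mol barrier in electronic energy, and the same step has a barrier of 9.2 kcal/mol in free energy at 298 K, Grimme's treatment of low modes. The path was traced from one initial conformer. Where does the twist-boat sit against the start? Counted from the start, the final form is 3.2 kcal/mol higher in electronic energy. In free energy at 298 K, end minus start is 3.3 kcal/mol. The potential approximates ωB97M-V/def2-TZVPD. From the twist-boat, the ring faces a barrier of 6.0 kcal/mol in electronic energy for the way back. Other ways out of this chair, and the other chair, were not computed.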